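`C[N:9]([SiH3:2])[C:1](c1c(F)c(F)c(F)c(F)c1F)=[O:4]>>C/[N:9]=[C:1](\c1c(F)c(F)c(F)c(F)c1F)[O:4][SiH3:2]`

`C[N:9]([SiH3:2])[CH:1]=[O:4]>>C/[N:9]=[CH:1]/[O:4][SiH3:2]`

As drawn, from left to right, either reaction is a 1,3-shift of a silyl group from nitrogen to oxygen.

Common to the pentafluorophenyl member and the hydrogen member is the reacting core of four atoms: the silicon Si2, the nitrogen N9, the carbonyl carbon C1 and the carbonyl oxygen O4. In each reactant, N9 carries a methyl group and the silyl group and is bonded to C1, and C1 is double-bonded to O4. Both reactants are amides: the reactant of the pentafluorophenyl member is a benzamide, and that of the hydrogen member is a formamide.

The bond changes are the same in the two reactions. Si2-O4 forms and Si2-N9 breaks. As drawn, C1-O4 drops to a single bond and N9-C1 rises to a double bond. The three hydrogens on silicon and the methyl group on N9 stay in place.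

One group differs, and it stands on C1. In the pentafluorophenyl member, C1 bears a six-membered aromatic carbon ring through a carbon-carbon bond, with fluorine on each of the five other ring carbons. In the hydrogen member, C1 bears a single hydrogen atom. C1 is an atom of neither the bond that forms nor the bond that breaks; it is bonded directly to N9 and O4, the two atoms that hold those bonds to Si2.

Each product has a carbon-nitrogen double bond between C1 and N9, with the methyl group on N9, and the silyl group sits on O4, which is singly bonded to C1. The group on C1 is the one its reactant carried.

One set of geometries, from B3LYP-D3(BJ)/def2-SVP, serves both kinds of energy, and the harmonic frequencies come from there too; at 1.0 kcal/mol or less a gap counts as too close to call; the level and the medium stay the same throughout: B3LYP-D3(BJ)/def2-SVP, in the gas phase; both members' barriers are counted from the reactant at its lowest located minimum; for the free energies every molecule counts as an ideal gas at 1 atm and 298.15 K.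

For the pentafluorophenyl member the barrier in electronic energy is 14.9 kcal/mol, for the hydrogen member it is 16.5 kcal/mol: the two lie 1.6 kcal/mol apart, and the pentafluorophenyl member has the lower barrier.

In free energy one finds a barrier of 15.3 kcal/mol for the pentafluorophenyl member and of 16.6 kcal/mol for the hydrogen member; the pentafluorophenyl member's is the lower by 1.3 kcal/mol.

The barriers move by +0.4 kcal/mol for the pentafluorophenyl member and by +0.1 kcal/mol for the hydrogen member between electronic energy and free energy; the hydrogen member's barrier less the pentafluorophenyl member's makes a gap of +1.6 kcal/mol before the change and of +1.3 kcal/mol after, a move of 0.3 kcal/mol.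

For the 236 pairs counted in this class, which 163 reactions make up, the sizes of the moves have these medians: 0.6 kcal/mol for a barrier, 0.5 kcal/mol for a gap; for eight of ten gaps the move is 1.2 kcal/mol or less; 158 of the pairs have a gap that is called in electronic energy: in free energy the order is kept in 127 of these, turned round in 2 and too close to call in 29; the class's count takes in this pair too.

Should a further pair of this class come up, the gap in electronic energy carries over to free energy as it is, within 1.2 kcal/mol in eight cases of ten; a single barrier moves further, though by less than twice as much: 0.6 kcal/mol in the median against 0.5 kcal/mol; what is counted is what the change of the kind of energy does to a pair's gap, not the error of the harmonic treatment.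

Here the gap moves by 0.3 kcal/mol, which is within the allowance of 1.2 kcal/mol; the order of the two holds, with the pentafluorophenyl member the lower in electronic energy as in free energy.

How often such an estimate holds was counted on some computed cases of the class; for further cases it may hold less often.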